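The groups on and next to the reacting atoms can be read from the drawn reaction, `N[O:6][CH3:4].C[C:8](C)=[CH:5]N>>C[C:8](C)([O:6]N)[CH:5](N)[CH3:4]`. The class of this step gathers steps that start from two molecules, drawn from a public data set and recomputed alike, in each of which, as here, a carbon-carbon bond forms, a carbon-oxygen bond forms, a carbon-oxygen bond breaks and a carbon-carbon double bond becomes a single bond. The sorting looks at the changing bonds and at which of them share an atom, at nothing beyond in the molecules; the members hold up to 10 non-hydrogen atoms. One molecule, `[CH3:4][O:6]N`, is methoxyamine: O6 carries an amino group and the methyl carbon C4, which has three hydrogens. The other molecule, `C[C:8](C)=[CH:5]N`, has its double bond between C8 and C5: C8 bears two methyl groups, and C5 bears an amino group and one hydrogen. Both molecules are neutral as drawn, with no formal charge on any atom. The nitrogen of each amino group stands one bond away from a reacting atom, on O6 in one molecule and on C5 in the other. In this step C4-O6 breaks, C4-C5 forms, O6-C8 forms, and C8-C5 drops to a single bond. The product, `[CH3:4][CH:5](N)[C:8](C)(C)[O:6]N`, is one molecule: C8 now bears an aminooxy group through O6 as well as its two methyl groups, and C5 now bears the methyl group C4 as well as its amino group and hydrogen. At the saddle point C4, C5, C8 and O6 form a ring of four atoms. Barriers from the separated molecules, in electronic energy, in the gas phase, on geometries optimised at B3LYP-D3(BJ)/def2-SVP. 75.6 kcal/mol at B3LYP/def2-SVP, 68.5 kcal/mol at B3LYP-D3(BJ)/def2-SVP: this step's barrier moves by -7.1 kcal/mol between the two. Its class, 179 steps computed alike, has a median of -6.4 kcal/mol for that change, with eight of ten from -8.1 kcal/mol to -5.2 kcal/mol: this step lies inside that span. With the median of the class added, the barrier at B3LYP/def2-SVP met the one at B3LYP-D3(BJ)/def2-SVP within 1.7 kcal/mol in eight of ten or more of the counted steps; the same sum and allowance serve for a next step computed alike. If nothing is added, this step's barrier at B3LYP/def2-SVP is 7.1 kcal/mol off the one at B3LYP-D3(BJ)/def2-SVP; the sum with the median, 69.2 kcal/mol, is 0.7 kcal/mol off, within the allowance. This step is itself among the 179 steps counted.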